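Two bonds have to be made in `c1ccc([N+:9](=[CH2:1])[O-:5])cc1.COC(=O)O[CH:4]=[CH2:8]>>COC(=O)O[C@@H:4]1[O:5][N:9](c2ccccc2)[CH2:1][CH2:8]1`: C1-C8 and O5-C4. Nothing has to be broken outright, for every connection drawn in the two reactants stays in the product. As drawn, from left to right, this step is a 1,3-dipolar cycloaddition of a nitrone to an alkene.

Read from the drawing, C1 is the methylene end of the nitrone, and N9 carries the phenyl ring and O5, with a formal positive charge on N9 and a formal negative charge on O5. In the alkene, C4 carries the methoxycarbonyloxy group through its oxygen, and C8 is the terminal methylene carbon. The new bonds pair the ends of the chain C1, N9, O5 with the two alkene carbons: C1 meets C8, and O5 meets C4. C1-N9 drops to a single bond, and C8-C4 drops to a single bond. The formal charges are gone in the drawn product, which holds a five-membered ring closed through C4, O5, N9, C1 and C8. The phenyl ring stays on N9 outside this ring, and the methoxycarbonyloxy group stays on C4, which now bears two oxygen atoms.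

The saddle point and the minima on both sides were optimised at B3LYP-D3(BJ)/def2-SVP, and every other level in this paragraph is a single point on those geometries. At the saddle point the reacting atoms form a ring of five atoms, and its shape is endo. Three questions are open. How high is the barrier? How much energy separates the two sides of the step? How far do these two numbers differ from level to level?

Here the level is B3LYP-D3(BJ)/def2-SVP in the gas phase, energies are told in electronic energy and a barrier is measured from the separated molecules, save where something else is named. The calculation arrives at a 3.0 kcal/mol barrier in electronic energy above the separated molecules at B3LYP-D3(BJ)/def2-SVP in the gas phase. For the step as a whole, the computed balance is a -43.4 kcal/mol reaction energy in electronic energy between the separate, relaxed molecules of the two sides at B3LYP-D3(BJ)/def2-SVP in the gas phase.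

The next level changes the basis set and leaves the functional as it is. It yields a 3.3 kcal/mol barrier in electronic energy above the separated molecules at B3LYP-D3(BJ)/6-31G(d)//B3LYP-D3(BJ)/def2-SVP in the gas phase. Across the step it yields a -44.3 kcal/mol reaction energy in electronic energy between the separate, relaxed molecules of the two sides at B3LYP-D3(BJ)/6-31G(d)//B3LYP-D3(BJ)/def2-SVP in the gas phase. Set against B3LYP-D3(BJ)/def2-SVP, B3LYP-D3(BJ)/6-31G(d)//B3LYP-D3(BJ)/def2-SVP moves the barrier, counted from the separated molecules, by 0.3 kcal/mol: the two values count as about the same; both barriers are in electronic energy in the gas phase.

Two levels remain, and they share one basis set under two different functionals. One of them yields a 9.5 kcal/mol barrier in electronic energy above the separated molecules at M06-2X/6-311+G(d,p)//B3LYP-D3(BJ)/def2-SVP in the gas phase. Its single points on the two sides yield a -46.8 kcal/mol reaction energy in electronic energy between the separate, relaxed molecules of the two sides at M06-2X/6-311+G(d,p)//B3LYP-D3(BJ)/def2-SVP in the gas phase. Set against B3LYP-D3(BJ)/def2-SVP, M06-2X/6-311+G(d,p)//B3LYP-D3(BJ)/def2-SVP raises the barrier, counted from the separated molecules, by 6.5 kcal/mol; both barriers are in electronic energy in the gas phase.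

The remaining level yields an 11.0 kcal/mol barrier in electronic energy above the separated molecules at ωB97X-D/6-311+G(d,p)//B3LYP-D3(BJ)/def2-SVP in the gas phase. Across the step it yields a -44.0 kcal/mol reaction energy in electronic energy between the separate, relaxed molecules of the two sides at ωB97X-D/6-311+G(d,p)//B3LYP-D3(BJ)/def2-SVP in the gas phase. Set against B3LYP-D3(BJ)/def2-SVP, ωB97X-D/6-311+G(d,p)//B3LYP-D3(BJ)/def2-SVP raises the barrier, counted from the separated molecules, by 8.0 kcal/mol; both barriers are in electronic energy in the gas phase.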